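`C[C@H:3](N)[NH:8][C:4](=O)O`

C3 carries a methyl group, an amino group and the hydrogen H3, its neighbour N8 carries one hydrogen and links it to C4, and C4 holds a carbonyl oxygen and a hydroxyl group: `C[C@H:3](N)[NH:8][C:4](=O)O>>[H]/[N:8]=[C:3](\C)N.O=[CH:4]O`. In this step, as in every member of its class, a carbon-hydrogen bond forms, a carbon-hydrogen bond breaks, a carbon-nitrogen bond breaks and a carbon-nitrogen single bond becomes a double bond; the members are steps that start from one molecule, all from two public data sets and recomputed here. Membership goes by the changing bonds and by which of them share an atom, not by what else the molecule bears; the largest member has 10 non-hydrogen atoms.

The reactant is a carbamic acid, with N8 as its nitrogen, and the drawing marks C3 as a stereocentre, with four different groups on it. C3 and C4 share no bond as drawn; N8 stands between them, and this one atom is the only link from the carbamic acid carbon to the rest of the molecule. Two bonds break, C3-H3 and N8-C4, and one forms, C4-H3, while C3-N8 rises to a double bond. H3 is the one atom that changes its carbon. At the saddle point the reacting atoms H3, C3, N8 and C4 form a ring of four atoms. Two molecules stand on the product side. One is an amidine, new in it the double bond between C3 and N8, with C3 now bearing three groups and N8 bonded to a single carbon. The other is formic acid, where C4 now bears the former H3 in the place that N8 held.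

The two barriers are taken from the minimum at the reactant end of the path; one level serves throughout, B3LYP-D3(BJ)/def2-SVP, for geometries and harmonic frequencies too; free energies are for an ideal gas at 1 atm, 298.15 K; in this class one molecule passes through the saddle point. The Gibbs free energy of activation is the electronic barrier plus the changes in zero-point energy and thermal enthalpy, plus the entropy term, which is minus the temperature times the change in entropy. This step's barrier goes from 75.2 kcal/mol in electronic energy to 72.1 kcal/mol in free energy: by -3.1 kcal/mol. 83 steps of the class are counted: their median correction is -3.5 kcal/mol, and four of five run from -5.1 kcal/mol to -2.4 kcal/mol; this step's correction lies inside that range. A margin of 1.6 kcal/mol around the electronic barrier less 3.5 kcal/mol took in at least four in five of these steps: keep it for a further step. 75.2 kcal/mol less 3.5 kcal/mol leaves 71.7 kcal/mol; computed: 72.1 kcal/mol; the gap, 0.4 kcal/mol, lies inside the margin.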